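`C/[N:8]=[CH:7]/[C:9]([N+](=O)[O-])=[CH:2]\[O:1][C:5](C)=O>>C[N:8](/[CH:7]=[C:9](/[N+](=O)[O-])[CH:2]=[O:1])[C:5](C)=O`

`C/[N:8]=[CH:7]/[C:9](F)=[CH:2]\[O:1][C:5](C)=O>>C[N:8](/[CH:7]=[C:9](/F)[CH:2]=[O:1])[C:5](C)=O`

The two reactions drawn here belong to one class: read from left to right, each is a 1,5-shift of an acyl group from oxygen to nitrogen.

The single change between the two structures stands on C9: the nitro member carries a nitro group there, the fluoro member a fluoro group. Everything else is drawn alike. Each reactant is an open chain. Its imine nitrogen, N8, bears a methyl group and is double-bonded to C7. C7 bears one hydrogen and is joined to C9, and C9 is double-bonded to C2. C2 bears one hydrogen and is joined to O1, the oxygen of an enol acetate, whose carbonyl carbon is C5. In both members N8-C5 forms and O1-C5 breaks, so the acetyl group passes from oxygen to nitrogen. In the drawing, N8-C7 drops to a single bond, C7-C9 rises to a double bond, C9-C2 drops to a single bond and C2-O1 rises to a double bond. The varied group stands on none of the atoms N8, C5 and O1: C9 is joined directly to C7 and C2, and lies two bonds from N8 and two bonds from O1. Each product has an aldehyde at C2 and an amide at N8, which bears the methyl and acetyl groups, with the varied group on C9, now double-bonded to C7.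

No lower barrier is named where the two lie within 1.0 kcal/mol; all barriers here come from one level, B3LYP-D3(BJ)/def2-SVP, in the gas phase; both kinds of energy are asked on one set of geometries, optimised at B3LYP-D3(BJ)/def2-SVP, with the harmonic frequencies from there; either member's barrier starts from the reactant at its lowest located minimum; the free energies are for 298.15 K, each molecule taken as an ideal gas at 1 atm.

In electronic energy, the nitro member has a barrier of 5.0 kcal/mol and the fluoro member one of 14.0 kcal/mol; the nitro member's is the lower by 9.0 kcal/mol.

The nitro member comes to a barrier of 6.4 kcal/mol in free energy, the fluoro member to one of 16.0 kcal/mol; the nitro member's is the lower by 9.6 kcal/mol.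

The nitro member's barrier moves by +1.4 kcal/mol from electronic energy to free energy, the fluoro member's by +2.0 kcal/mol: the gap (the fluoro member's barrier less the nitro member's) goes from +9.0 kcal/mol to +9.6 kcal/mol and so moves by 0.6 kcal/mol.

Taking the counted pairs of the class together, 171 pairs of 150 reactions, a barrier's move has a median size of 2.2 kcal/mol, a gap's move one of 0.4 kcal/mol, and eight of ten gaps move by no more than 1.0 kcal/mol; counted over the 104 pairs whose gap is called in electronic energy: the same order in free energy in 93, the other order in none, too close to call in 11; this pair is one of those counted.

Turning to a further pair of the class, what the gap is in electronic energy serves as the estimate in free energy, and 1.0 kcal/mol is what eight of ten keep within; a barrier by itself moves by 2.2 kcal/mol in the median, at least twice as far as a gap (0.4 kcal/mol); none of these numbers says how accurate the harmonic treatment is.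

The gap of this pair moves by 0.6 kcal/mol, which lies within the 1.0 kcal/mol of eight in ten; the pair's order holds: the nitro member has the lower barrier in electronic energy and in free energy.

How often such an estimate holds was counted on some computed cases of the class; for further cases it may hold less often.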